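The bonds to make and to break stand in this drawing: `CC[N+:2](=[CH2:8])[O-:1].C/[CH:9]=[CH:4]/C(F)(F)F>>CC[N:2]1[CH2:8][C@@H:4](C(F)(F)F)[C@H:9](C)[O:1]1`. Two bonds have to form, C8-C4 and O1-C9. Now I check what changes among the bonds already there. C8-N2 drops to a single bond. C4-C9 drops to a single bond. No drawn bond breaks. As drawn, from left to right, this step is a 1,3-dipolar cycloaddition of a nitrone to an alkene.

I read the partners next. N2 carries the ethyl group and a positive charge, and O1 carries the negative charge. C8 is the methylene end. On the alkene, C4 holds the trifluoromethyl group and C9 holds the methyl group. In the product, O1 is joined to N2 and C9, and C8 stands between N2 and C4. So the product has a ring of five atoms: O1, N2, C8, C4 and C9.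

Now the saddle point. The transition state is exo, and its reacting atoms form a ring of five atoms. Endo and exo go by the alkene's methyl group here, and not by its trifluoromethyl group. This structure and the minima on both sides were optimised at B3LYP-D3(BJ)/def2-SVP. Every other level is a single point on those geometries. How high is the barrier at each level? What does going from the geometry's own level to another do to it? And what happens to the reaction energy?

Here the level is B3LYP-D3(BJ)/def2-SVP in the gas phase, energies are told in electronic energy and a barrier is measured from the separated molecules, save where something else is named. I take the shifts ahead of the barriers, one functional after another, one basis set after the other. I begin with the dispersion term. At B3LYP-D3(BJ)/def2-SVP, in electronic energy, the D3(BJ) dispersion term lowers the barrier, counted from the separated molecules, by 7.8 kcal/mol. I keep that functional and change the basis set. From B3LYP-D3(BJ)/def2-SVP to B3LYP-D3(BJ)/def2-TZVP//B3LYP-D3(BJ)/def2-SVP the barrier, counted from the separated molecules, rises by 6.7 kcal/mol; both barriers are in electronic energy in the gas phase. I go back to the original basis set and change the functional. From B3LYP-D3(BJ)/def2-SVP to ωB97X-D/def2-SVP//B3LYP-D3(BJ)/def2-SVP the barrier, counted from the separated molecules, rises by 2.4 kcal/mol; both barriers are in electronic energy in the gas phase. I change the basis set for that functional too. From B3LYP-D3(BJ)/def2-SVP to ωB97X-D/def2-TZVP//B3LYP-D3(BJ)/def2-SVP the barrier, counted from the separated molecules, rises by 8.6 kcal/mol; both barriers are in electronic energy in the gas phase. One functional remains. From B3LYP-D3(BJ)/def2-SVP to M06-2X/def2-TZVP//B3LYP-D3(BJ)/def2-SVP the barrier, counted from the separated molecules, rises by 6.9 kcal/mol; both barriers are in electronic energy in the gas phase.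

I need the barriers themselves now, in the same order. The calculation opens with a barrier that comes to 2.1 kcal/mol in electronic energy above the separated molecules at B3LYP-D3(BJ)/def2-SVP in the gas phase. Next comes a barrier that comes to 9.9 kcal/mol in electronic energy above the separated molecules at B3LYP/def2-SVP//B3LYP-D3(BJ)/def2-SVP in the gas phase. I write down a barrier that comes to 8.8 kcal/mol in electronic energy above the separated molecules at B3LYP-D3(BJ)/def2-TZVP//B3LYP-D3(BJ)/def2-SVP in the gas phase. Then I have a barrier that comes to 4.5 kcal/mol in electronic energy above the separated molecules at ωB97X-D/def2-SVP//B3LYP-D3(BJ)/def2-SVP in the gas phase. After that stands a barrier that comes to 10.7 kcal/mol in electronic energy above the separated molecules at ωB97X-D/def2-TZVP//B3LYP-D3(BJ)/def2-SVP in the gas phase. I close the row with a barrier that comes to 9.0 kcal/mol in electronic energy above the separated molecules at M06-2X/def2-TZVP//B3LYP-D3(BJ)/def2-SVP in the gas phase.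

That leaves the two ends of the path. What lies between the separate molecules of each side? I keep the same order of levels. The calculation starts with a -34.2 kcal/mol reaction energy in electronic energy between the separate, relaxed molecules of the two sides at B3LYP-D3(BJ)/def2-SVP in the gas phase. Next comes a -27.1 kcal/mol reaction energy in electronic energy between the separate, relaxed molecules of the two sides at B3LYP/def2-SVP//B3LYP-D3(BJ)/def2-SVP in the gas phase. I write down a -25.6 kcal/mol reaction energy in electronic energy between the separate, relaxed molecules of the two sides at B3LYP-D3(BJ)/def2-TZVP//B3LYP-D3(BJ)/def2-SVP in the gas phase. Then I have a -41.2 kcal/mol reaction energy in electronic energy between the separate, relaxed molecules of the two sides at ωB97X-D/def2-SVP//B3LYP-D3(BJ)/def2-SVP in the gas phase. After that stands a -33.7 kcal/mol reaction energy in electronic energy between the separate, relaxed molecules of the two sides at ωB97X-D/def2-TZVP//B3LYP-D3(BJ)/def2-SVP in the gas phase. I close with a -35.8 kcal/mol reaction energy in electronic energy between the separate, relaxed molecules of the two sides at M06-2X/def2-TZVP//B3LYP-D3(BJ)/def2-SVP in the gas phase.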